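The forecaster could see the structures, the bonds that change, the level and the medium. It could see no number of the calculation. The reaction as drawn is `c1c(ccc(/N=N/N[c:3]2[cH:4][cH:1]cc(-c3ccccc3)c2)c1)/C(=N/[H])N.[CH3:2]>>N(=C(\c1ccc(cc1)/N=N/N[C:3]1C=C(C=[CH:1][C@@H:4]1[CH3:2])c1ccccc1)N)/[H]`. In the substrate, C4 bears a hydrogen and stands between C3 and C1 in the ring. C3 bears the nitrogen end of a chain of three nitrogens, and a phenyl group sits on the ring carbon opposite C4. The methyl radical brings C2. One bond forms, C4-C2, and none breaks. C3-C4 becomes single, and so does C4-C1. In the product, C4 bears the methyl group and a hydrogen, and the radical centre is drawn on C3.

In kind, the step is an attack of a small carbon radical on a ring carbon of a six-membered aromatic ring.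

The forecaster reasoned that only the ring pi system would be disturbed. It reasoned that the exothermic addition of a small reactive radical should have an early transition state. The forecaster argued that the unpaired electron should spread over C3, C1 and the phenyl-bearing carbon. It expected two kinds of help for the adduct: donation from the nitrogen lone pair on C3 and delocalization into the phenyl ring. Part of this help should be felt at the transition state and should lower the barrier. The forecaster assumed that the ring would gain little from polar effects. It also thought that long-range dispersion attraction to the extended substrate might lower the electronic barrier. The forecaster concluded that an early transition state should leave the forming C4-C2 bond long.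

Barriers count from the separate molecules, in gas-phase electronic energy. Behind both geometries and energies stands a neural network potential, OrbMol v2.

In the calculation, the addition at C4 has a barrier of 7.2 kcal/mol. The blind guess of 6.0 kcal/mol for the barrier lies 1.2 kcal/mol under the calculated value. The addition also comes with a reaction energy of -20.8 kcal/mol between the separate, relaxed molecules of both sides. The path began from a single starting conformer.

The geometry tells the same step in lengths. The ring bonds around C4 show C3-C4 measuring 1.39 Å at the path's reactant end and C4-C1 measuring 1.38 Å at the reactant end of the path. The same pair then shows C3-C4 of length 1.41 Å in the transition structure and C4-C1 measuring 1.41 Å in the transition structure. The pair next shows C3-C4 of length 1.50 Å at the path's end and C4-C1 measuring 1.50 Å at the product end of the path. The new bond to the methyl carbon shows a C4-C2 separation of 1.54 Å at the path's end. The computed saddle point shows C4-C2 at 2.22 Å at the transition state. The guess of 2.29 Å for C4-C2 is 0.07 Å longer than the calculated value. The potential approximates ωB97M-V in def2-TZVPD. A fit to DFT on steps of this kind raised the energy of the separated reactants by four tenths of a kcal/mol.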